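`[CH2:1]=[N+:9]=[N-:3].COC[C:4]#[CH:2]>>COC[C:4]1=[CH:2][N:3]=[N:9][CH2:1]1`

`[CH2:1]=[N+:9]=[N-:3].c1ccc([C:4]#[CH:2])nc1>>c1ccc([C:4]2=[CH:2][N:3]=[N:9][CH2:1]2)nc1`

The two reactions shown share their class: either one, taken from left to right as drawn, is a 1,3-dipolar cycloaddition of a diazo compound to an alkyne.

The single change between the two structures is the group on C4: a methoxymethyl group in the methoxymethyl member, a 2-pyridyl group in the 2-pyridyl member. On the left-hand side of each reaction stand two separate molecules. One is diazomethane, a chain of C1, N9 and N3, with a formal positive charge on N9 and a formal negative charge on N3. The other is a terminal alkyne with the triple bond C4-C2; C2 carries a hydrogen and C4 carries the group. On the right-hand side stands one molecule, a five-membered ring of C1, C4, C2, N3 and N9, with no formal charges. The right-hand side has two bonds that the left-hand side lacks: C1-C4 and N3-C2. C1-N9 drops to a single bond, and C4-C2 is drawn as a double bond in place of the triple bond. In the methoxymethyl member, C4 holds a methylene carbon bonded to an ether oxygen, which bears a methyl group. In the 2-pyridyl member, C4 holds a pyridine ring through the carbon beside the ring nitrogen. On each side of both reactions, the group sits directly on C4, an atom whose bonds change.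

Two reaction energies within 1.0 kcal/mol of each other are too close to call; otherwise the more negative one is named as the lower; what is compared throughout is the electronic reaction energy at B3LYP-D3(BJ)/def2-SVP; in the solvent model no structure is relaxed again: reactants and products stand as optimised in the gas phase; both reaction energies are defined alike: the difference between the separate, relaxed molecules of the two sides, with the left-hand side subtracted.

In the gas phase, -55.6 kcal/mol is computed as the reaction energy of the methoxymethyl member, -58.8 kcal/mol as that of the 2-pyridyl member; the difference comes to 3.2 kcal/mol, and the lower value belongs to the 2-pyridyl member.

The methoxymethyl member's reaction energy in a conductor-like polarizable continuum model of acetonitrile amounts to -57.2 kcal/mol, the 2-pyridyl member's to -59.5 kcal/mol: the 2-pyridyl member is lower in reaction energy by 2.3 kcal/mol.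

The 2-pyridyl member's reaction energy less the methoxymethyl member's equals the energy of an exchange on paper, in which the 2-pyridyl member's reaction runs forwards and the methoxymethyl member's backwards.

The shifts from the gas phase to the conductor-like model of acetonitrile are -1.6 kcal/mol (the methoxymethyl member) and -0.7 kcal/mol (the 2-pyridyl member); with its sign, the difference is -3.2 kcal/mol before and -2.3 kcal/mol after the change, 0.9 kcal/mol apart.

From 491 reactions of this class 566 pairs were formed and counted: by size, reaction energies shift by 1.1 kcal/mol in the median and differences change by 0.6 kcal/mol; eight in ten differences change by no more than 1.5 kcal/mol; ranking is possible in the gas phase for 448 pairs: in the conductor-like model of acetonitrile the ranking comes out the same in 386, opposite in 2, too close to call in 60; this pair is one of the pairs counted for the class.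

If a pair is a new one of this class, take the difference in the conductor-like model of acetonitrile to be its value in the gas phase: within 1.5 kcal/mol of that value eight times out of ten; of the 448 ranked pairs the ranking survives in 386; single reaction energies are shifted more, but less than twice as much: 1.1 kcal/mol against 0.6 kcal/mol in the median; the 1.5 kcal/mol reflects how the differences scatter, not how accurate the continuum model is.

For this pair the rule is off by 0.9 kcal/mol, a miss within the 1.5 kcal/mol that covers eight pairs in ten; the ranking is the same both times: the 2-pyridyl member lies lower in the gas phase and in the conductor-like model of acetonitrile.

How often such an estimate holds was counted on some computed cases of the class; for further cases it may hold less often.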